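You asked what happens when `[CH2:7]=[CH:3]/[CH:8]=[CH:1]/COC[C:6](=[CH2:5])Cl` closes to `Cl[C@]12CCC=C[C@H]1COC2`, and how the path runs between them.

Start with the groups on the reacting atoms. C6 carries the chlorine and is double-bonded to C5, a methylene end with nothing else on it. C6 also bears a methylene group that leads to the ether oxygen, and a second methylene group leads from that oxygen to C1. C1 stands at one end of a chain of four carbons: C1, C8, C3 and C7. The double bonds of that chain are C8-C1 and C7-C3, and C7 is again a methylene end. So the tether between C1 and C6 holds three atoms: a carbon, the oxygen, a carbon.

Now the bonds. C7-C5 forms and C1-C6 forms. C5-C6 drops to a single bond, C8-C1 drops to a single bond and C7-C3 drops to a single bond, while C3-C8 rises to a double bond. The product is drawn with a six-membered carbon ring fused to a five-membered ring that holds the oxygen. The transition state treated here has the cis shape.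

What would one expect from the structures alone? The forecaster reasoned that no strong pairing of donor and acceptor would lower the barrier. The forecaster expected the tether to cost energy in reaching the cis fusion, and it guessed a barrier from these two points. The forecaster reasoned that the tether would keep C1 and C6 close, so that C1-C6 should run ahead of C7-C5. The forecaster concluded that the path would pass a single transition state in one stage, and it expected that transition state to be central.

To follow the path, two conventions come in. By bond order is meant the Wiberg bond order in the IAO basis. Unless something else is named, an energy here is an electronic energy at B3LYP-D3(BJ)/def2-SVP in the gas phase, and a barrier is counted from the minimum at the reactant end of the path.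

Where does the transition state lie? The transition state lies at 42% of the stretch of the path in which the bonds change. The blind forecast that the transition state would be central does not hold: judged by how far the bond changes have come, the transition state is early.

How high is it? The climb comes out as a barrier in electronic energy above the minimum at the reactant end of the path at B3LYP-D3(BJ)/def2-SVP in the gas phase that comes to 17.0 kcal/mol. Beside it stands a barrier in electronic energy above the minimum at the reactant end of the path at ωB97M-V/def2-TZVP//B3LYP-D3(BJ)/def2-SVP in the gas phase that comes to 21.5 kcal/mol. The blind forecast of 27.0 kcal/mol for the barrier in electronic energy above the minimum at the reactant end of the path at B3LYP-D3(BJ)/def2-SVP in the gas phase came out 10.0 kcal/mol too high.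

Past the transition state, the things to watch are the two new bonds. There, 49% into the stretch of the path in which the bonds change, the electronic energy at B3LYP-D3(BJ)/def2-SVP in the gas phase stands at 16.2 kcal/mol above the minimum at the reactant end of the path; C7-C5 is 2.09 Å long (bond order 0.53), C1-C6 is 2.28 Å long (0.37).

The same two bonds are worth a second look near the product end of the stretch. 96% into that stretch the energy stands at -24.5 kcal/mol; C7-C5 is 1.59 Å long (bond order 0.97), C1-C6 is 1.76 Å long (0.88).

And the sequence of the two new bonds? C7-C5 is half changed at 48% of the stretch of the path in which the bonds change. C1-C6 is half changed at 57% of that stretch. The blind forecast that C1-C6 would change before C7-C5 along the path has the numbers leaning against it: they put C7-C5 ahead, though not by enough on every measure for a firm call.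

One question remains, the number of stages. The forecast that the path would run in one stage holds: the path runs in one stage.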